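`C[C:7]1(C)[C:2](=O)[CH:9]=[CH:8][NH:1]1`

I have one bond to make and one to break: C7-C8 forms and C7-C2 breaks, in `C[C:7]1(C)[C:2](=O)[CH:9]=[CH:8][NH:1]1>>C[C:7]1(C)[CH:8]([CH:9]=[C:2]=O)[NH:1]1`. The reactant as drawn is a five-membered ring with one nitrogen in it. Going round that ring I meet N1, C8, C9, C2 and C7. N1 carries a hydrogen, C8 and C9 share the double bond, C2 carries the carbonyl oxygen, and C7 carries two methyl groups. The product as drawn has a three-membered ring with one nitrogen in it. That ring holds N1, C8 and C7. The two methyl groups stay on C7 and the hydrogen stays on N1. C9 now stands on C8 outside the ring, and C2 stands on C9, still holding its oxygen. C2 has lost C7 and carries two double bonds, one to C9 and one to oxygen. C2-C9 rises to a double bond, and C8-C9 drops to a single bond. C7 has to change partners, from C2 to C8.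

Before I walk the path I fix my terms: energies are given in electronic energy at B3LYP-D3(BJ)/def2-SVP in the gas phase, unless something else is named, and a barrier is counted from the minimum at the reactant end of the path. For the bonds, the charges are IAO charges and the bond orders are of Wiberg's kind, in the IAO basis.

The atom to watch is C7, with its two partners C2 and C8. 1% into the stretch of the path in which the bonds change, the electronic energy at B3LYP-D3(BJ)/def2-SVP in the gas phase stands at 11.8 kcal/mol above the minimum at the reactant end of the path; C7-C8 is 2.32 Å long (bond order 0.01), C7-C2 is 1.78 Å long (0.80).

Do C7-C2 and C7-C8 change together, or one after the other? Along the path C7-C8 lags behind C7-C2. Taking each bond in turn, C7-C2 is half changed at 32% of the stretch of the path in which the bonds change, and C7-C8 is half changed at 66% of that stretch. Along the path the bonds change in one stage.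

Where does the transition state lie? The transition state comes at 72% of the stretch of the path in which the bonds change. Where does it stand by its bonds? Judged by how far the bond changes have come at the transition state, 76% on average (under 40% early, over 60% late), the transition state is late; the per cent of the stretch says where it lies on the way, which is another measure. Which of the two bonds on C7 has come further at that saddle point? At the transition state, C7-C8 is less advanced than C7-C2.

Now the height of that saddle point. From the calculation I take a barrier in electronic energy above the minimum at the reactant end of the path at B3LYP-D3(BJ)/def2-SVP in the gas phase that comes to 84.7 kcal/mol. Right beside it stands a barrier in electronic energy above the minimum at the reactant end of the path at ωB97M-V/def2-TZVP//B3LYP-D3(BJ)/def2-SVP in the gas phase that comes to 88.7 kcal/mol.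

I go back to C7 and its two partners, C2 and C8. 76% into the stretch of the path in which the bonds change, the electronic energy at B3LYP-D3(BJ)/def2-SVP in the gas phase stands at 84.2 kcal/mol above the minimum at the reactant end of the path; C7-C8 is 2.01 Å long (bond order 0.61), C7-C2 is 2.77 Å long (0.04). At 76% of that stretch the path is not yet at its end: the energy there lies 42.1 kcal/mol above the minimum at the product end of the path. For the step as drawn I note a reaction energy of 42.1 kcal/mol in electronic energy between the minima at the two ends of the path at B3LYP-D3(BJ)/def2-SVP in the gas phase.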